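`CC[CH:1]=[C:3]=O.CO[CH:6]=[C:2]=O`

Two carbon-carbon bonds have to be made and two carbon-carbon double bonds have to be reduced to single ones: C1-C2 forms, C3-C6 forms, C1-C3 drops to a single bond, and C6-C2 drops to a single bond. No bond is lost outright, and no hydrogen moves. The whole change, with its labels, is `CC[CH:1]=[C:3]=O.CO[CH:6]=[C:2]=O>>CC[C@@H:1]1[C:3](=O)[C@@H:6](OC)[C:2]1=O`.

The four labelled atoms belong to two small molecules. One is ethylketene, `CC[CH:1]=[C:3]=O`. Its C3 is the central carbon of the cumulated unit, double-bonded to its oxygen on one side and to C1 on the other. C1 is the end carbon of that unit and carries one hydrogen and the ethyl group. The other molecule is methoxyketene, `CO[CH:6]=[C:2]=O`. Here C2 is the central carbon, double-bonded to its oxygen and to C6. C6 is the end carbon and carries one hydrogen and the methoxy group, attached through the methoxy oxygen. Each new bond therefore joins the substituted end carbon of one molecule to the central carbon of the other.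

The product, `CC[C@H]1C(=O)[C@H](OC)C1=O`, contains a ring of four carbon atoms and holds every atom of both starting molecules. Going round the ring in its labelled form, `CC[C@@H:1]1[C:3](=O)[C@@H:6](OC)[C:2]1=O`, one meets C1, C3, C6 and C2, and then C1 again. C3 and C2 stand opposite each other, and each keeps its oxygen as a ketone carbonyl group. C1 and C6 are the other two ring atoms, and each lies between these two carbonyl carbons. The ethyl group stays on C1 and the methoxy group stays on C6, and each of these ring carbons keeps its hydrogen. Both are stereocentres as drawn. The ethyl and methoxy groups keep all of their own bonds.

As drawn, this reaction is a [2+2] cycloaddition of two ketenes to a cyclobutane-1,3-dione; a card of that class is counted over 40 such reactions that we have computed ourselves, each with a path that joins its two ends; all of them pair two ketenes with at most one group each. Energies are electronic energies at ωB97M-V/def2-TZVP//B3LYP-D3(BJ)/def2-SVP in the gas phase; a barrier counts from the separated molecules. Eight of ten barriers of the card lie between 8.6 kcal/mol and 20.6 kcal/mol; the median is 16.1 kcal/mol. With each member left out in turn, the median of the others misses its barrier by 4.3 kcal/mol on the mean and comes within two kcal/mol for 25% of them. The card's estimate for this reaction, made without it, comes to 16.5 kcal/mol. Its calculated barrier is 9.7 kcal/mol. That lies inside the span of the card's middle eight tenths. The estimate is 6.8 kcal/mol too high; this miss is larger than the card's mean error, 4.3 kcal/mol. At the saddle point, C1-C2: between 1.70 Å and 1.91 Å in eight of ten of the card's reactions, 1.75 Å by the card's estimate, 1.92 Å in the calculation; C3-C6: between 2.57 Å and 2.84 Å in eight of ten of the card's reactions, 2.70 Å by the card's estimate, 2.85 Å in the calculation. As judged by how far its bonds have changed, the saddle point is early.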